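The groups at the reacting atoms can be read straight off the drawing: `C[NH:1][CH2:6]/[N:7]=[C:5](/N)O>>C[NH:1][C:5](N)(O)[N:7]=[CH2:6]`. The bonds that change in this step: a carbon-nitrogen bond forms, a carbon-nitrogen bond breaks, a carbon-nitrogen single bond becomes a double bond and a carbon-nitrogen double bond becomes a single bond; the members of its class, steps that start from one molecule, drawn from a public data set and recomputed here, share this pattern. Of a structure only the changing bonds, and which of them have an atom in common, decide on membership; 10 non-hydrogen atoms is the largest member's size.

N1 is a secondary amine nitrogen: it carries a methyl group and a hydrogen, and its third bond runs to C6. C6 is a methylene carbon with two hydrogens, and it links N1 to N7. N7 has no hydrogen and is double-bonded to C5. C5 carries an amino group and a hydroxyl group, which puts three heteroatoms on that one carbon as drawn. The four labelled atoms make a chain, N1, C6, N7, C5, and the two ends of that chain are the atoms that must become bonded. The step takes place inside this one molecule, with no partner coming in, and reactant and product are isomers. N1-C5 forms as a new bond, and C6-N1 breaks. C5-N7 drops to a single bond, and C6-N7 rises to a double bond. At the saddle point the reacting atoms form a ring of four atoms. In the product the methylamino group stands on C5, which now bears four single bonds, to three nitrogens and one oxygen, and C6 is a methylene end double-bonded to N7.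

Gas phase, electronic energies, barriers from the minimum at the reactant end of the path; the geometries come from B3LYP-D3(BJ)/def2-SVP. 70.1 kcal/mol at B3LYP-D3(BJ)/def2-SVP, 66.0 kcal/mol at ωB97M-V/def2-TZVP: this step's barrier moves by -4.1 kcal/mol between the two. In its class, 116 steps computed alike, the same change comes to -1.3 kcal/mol in the median and to between -3.4 kcal/mol and +0.4 kcal/mol in eight of ten: this step lies under the lower end of that span. The class's median move, -1.3 kcal/mol, is smaller than the allowance, so it is the allowance that counts; the barrier at ωB97M-V/def2-TZVP of a next step computed alike is estimated by its barrier at B3LYP-D3(BJ)/def2-SVP with the class's median added, give or take 2.1 kcal/mol: in the class itself that held for eight of ten or more of the steps. This step's own two misses: 4.1 kcal/mol with nothing added, 2.8 kcal/mol with the median added (68.8 kcal/mol against 66.0 kcal/mol); the second is outside the allowance. This step belongs to the 116 steps counted.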